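The ring of atoms in which the bonds change can be traced on the reaction as drawn, `c1cc([C@@H:6]([CH:8]=[CH2:9])[O:2][C:4]#[N:1])ccn1>>c1cc(/[CH:6]=[CH:8]\[CH2:9][N:1]=[C:4]=[O:2])ccn1`. Read from left to right, the reactant `C=C[C@@H](OC#N)c1ccncc1` is a pyridine ring with one side chain, attached at the ring carbon opposite the ring nitrogen. The product is `O=C=NC/C=C\c1ccncc1`, which carries the same pyridine ring on a chain that ends in an isocyanate group. As drawn, from left to right, this step is a [3,3]-sigmatropic rearrangement of an allylic cyanate or thiocyanate to an isocyanate or isothiocyanate.

In the reactant, the carbon attached to the pyridine ring is C6, a stereocentre drawn with one hydrogen. Besides the ring and that hydrogen, C6 is bonded to O2 and to C8. O2 belongs to a cyanate group: it is singly bonded to C4, and C4 is triply bonded to N1. C8 and C9 make up a vinyl group, with C8 doubly bonded to C9. Going round from N1, the chain of reacting atoms runs through C4, O2, C6 and C8 to C9. At the saddle point, the reacting atoms N1, C4, O2, C6, C8 and C9 form a ring of six atoms.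

One bond forms and one breaks. N1-C9 forms, joining the nitrogen of the cyanate group to the methylene end of the vinyl group. O2-C6 breaks, parting the oxygen from the carbon that bears the pyridine ring. In the same step, C4-O2 rises to a double bond, N1-C4 drops from a triple to a double bond, C6-C8 rises to a double bond, and C8-C9 drops to a single bond.

The substituents on the reacting atoms are few. The pyridine ring stands on C6 in both structures, C6 and C8 carry one hydrogen each, and C9 carries two. N1, C4 and O2 bear no hydrogen. In the product, the isocyanate group stands on the methylene carbon C9, and C6 is an alkene carbon. The double bond between C6 and C8 is drawn cis, with the pyridine ring and C9 on the same side.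

A bond's progress is the share made of its change in Wiberg bond order from end to end of the path; the energies, electronic, in the gas phase, at B3LYP-D3(BJ)/def2-SVP, count from the minimum at the reactant end of the path. The barrier comes to 12.7 kcal/mol, the reaction energy to -33.8 kcal/mol. The saddle point has N1-C9 at 2.53 Å (bond order 0.15) and O2-C6 at 2.03 Å (bond order 0.34). 37%: so far, on the mean, the two forming and breaking bonds have come at the saddle point; over 162 steps of the class, computed alike, the median is 38%, and the middle eight tenths run from 34% to 41%: this step lies inside that span. Up to a reaction energy of -29.8 kcal/mol, their median, these steps make up the more downhill half, with saddle points at a median of 36%; the other half at 40%: in this class the bonds have come less far at the saddle points of the more downhill steps; this step is of the more downhill half. Three classes, computed alike and ordered by their median reaction energies, each with that median and, behind it, the median of how far the bonds have come at its saddle points: 149 steps of the kind a 1,3-dipolar cycloaddition of a nitrile imine to an alkyne: -107.9 kcal/mol, 15%; this step's own class, 162 steps: -29.8 kcal/mol, 38%; 128 steps of the kind a loss of dihydrogen from a five-membered ring (a 1,4-elimination across the ring): +10.1 kcal/mol, 47%. Eight of ten or more of the steps of this step's class keep within 4 points of its median; allow for as much on a next step of the class; less far the more downhill that next step is. For steps of this kind the more reliable ωB97M-V/def2-TZVP puts the reaction energy about 6 kcal/mol higher than B3LYP-D3(BJ)/def2-SVP does, which would make it about -28 kcal/mol for this step. ωB97M-V/def2-TZVP also gives this step a barrier of 18.2 kcal/mol. At ωB97M-V/def2-TZVP the median reaction energy for this step's class would be about -24 kcal/mol in place of -29.8 kcal/mol.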